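`O=c1o[c:4](C(F)(F)F)[cH:8][cH:2][cH:3]1.CO[C:5]#[CH:6]>>CO[C:5]1=[CH:6][C@@:4]2(C(F)(F)F)OC(=O)[C@@H:3]1[CH:2]=[CH:8]2`

`O=c1o[c:4](C(F)(F)F)[cH:8][cH:2][cH:3]1.FC(F)(F)[C:5]#[CH:6]>>O=C1O[C@:4]2(C(F)(F)F)[CH:8]=[CH:2][C@H:3]1[C:5](C(F)(F)F)=[CH:6]2`

Taken from left to right as drawn, the one reaction is a Diels-Alder reaction of a 2-pyrone with an alkyne and so is the other.

The two structures differ at one position: C5 of the alkyne carries a methoxy group in the methoxy member and a trifluoromethyl group in the trifluoromethyl member. Each left-hand side holds two molecules. One is the pyrone, identical in both members, a ring of six atoms with a carbonyl group, a ring oxygen and a trifluoromethyl group of its own on C4. The other is the alkyne, with a triple bond between C5 and C6 and a hydrogen on C6. Each right-hand side holds one bicyclic molecule. Two bonds form, in both members: C3-C5 and C4-C6. Nothing that joins two atoms on the left-hand side is missing on the right-hand side. C3-C2 drops to a single bond, and so does C8-C4, while C2-C8 rises to a double bond. C5-C6 stands as a double bond on the right-hand side. The carbonyl carbon and the ring oxygen form a two-atom bridge between C3 and C4. The changed group sits on C5 on both sides, an atom whose bonds change: on the left-hand side C5 is an alkyne carbon, and on the right-hand side it is a ring carbon bonded to C3 and doubly bonded to C6.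

The four numbers rest on the structures optimised at B3LYP-D3(BJ)/def2-SVP; lower means more negative or less positive, and a lower member is named only where the two differ by more than 1.0 kcal/mol; what is compared throughout is the electronic reaction energy in the gas phase; a reaction energy is, for both members, the difference between the separate, relaxed molecules of the two sides, left-hand side subtracted from right-hand side. The reaction energies at B3LYP/def2-SVP are -41.4 kcal/mol (the methoxy member) and -36.4 kcal/mol (the trifluoromethyl member), so that the methoxy member lies 5.0 kcal/mol lower. The methoxy member has a reaction energy of -49.8 kcal/mol at B3LYP-D3(BJ)/def2-SVP, the trifluoromethyl member one of -45.1 kcal/mol, so that the methoxy member lies 4.7 kcal/mol lower. The difference, the trifluoromethyl member's reaction energy less the methoxy member's, is what a formal exchange would cost or give: the trifluoromethyl member's reaction forwards together with the methoxy member's backwards. The step from B3LYP/def2-SVP to B3LYP-D3(BJ)/def2-SVP changes the reaction energy of the methoxy member by -8.4 kcal/mol and that of the trifluoromethyl member by -8.7 kcal/mol; the difference reads +5.0 kcal/mol at B3LYP/def2-SVP and +4.7 kcal/mol at B3LYP-D3(BJ)/def2-SVP and so changes by 0.3 kcal/mol. Within the class (533 counted pairs from 315 reactions), the median shift of a reaction energy is 8.9 kcal/mol in size, the median change of a difference 1.1 kcal/mol; eight in ten differences change by 2.3 kcal/mol or less; a lower member is named at B3LYP/def2-SVP in 419 pairs; at B3LYP-D3(BJ)/def2-SVP that member stays lower in 364, gives way in 4, and the call is too close in 51; this pair was itself counted. On a further pair from this class, take the difference at B3LYP-D3(BJ)/def2-SVP to be its value at B3LYP/def2-SVP: within 2.3 kcal/mol of that value eight times out of ten; the lower member stays the lower in 364 of 419 pairs that can be ranked; for a single reaction energy the median shift is 8.9 kcal/mol, two times the difference's 1.1 kcal/mol or more; agreement between the two settings is counted; the accuracy of either level is a separate matter. This pair's own difference changes by 0.3 kcal/mol between the two settings, within the rule's 2.3 kcal/mol; the methoxy member stays the lower member, at B3LYP/def2-SVP and at B3LYP-D3(BJ)/def2-SVP.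

How often such an estimate holds was counted on some computed cases of the class; for further cases it may hold less often.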